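Let's read the drawing together. In `C[N+:5](=[CH2:10])[CH-:6]/[C:7](C)=[C:9](/c1ccco1)[CH3:2]>>C[N:5]([CH3:10])/[CH:6]=[C:7](/C)[C:9](c1ccco1)=[CH2:2]`, H2-C10 forms and H2-C2 breaks. Where does H2 travel? It leaves C2, a methyl carbon on C9, and arrives on C10, the methylene carbon double-bonded to N5. The furan ring stays on C9 throughout.

What happens to the chain between those two carbons? C2-C9 rises to a double bond. C7-C6 rises to a double bond as well. C9-C7 drops to a single bond, and N5-C10 drops to a single bond. You can also follow the formal charges: the plus on N5 and the minus on C6 are gone from the drawn product.

The step drawn here, read from left to right, is a [1,6] shift of hydrogen from a methyl group, cis to the dipole on the far carbon of the vinyl group, to the methylene end of a vinyl azomethine ylide, giving an N-methyl-1-aminodiene.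

The saddle point of this step and the minima on both sides were optimised at B3LYP-D3(BJ)/def2-SVP, and every other level you meet is a single point on those geometries. So two questions are open. How high is the barrier, and how far does the number differ from level to level?

For the energies, unless something else is named, barriers are counted from the minimum at the reactant end of the path and given in electronic energy, in the gas phase, at B3LYP-D3(BJ)/def2-SVP. The geometry's own level gives a 3.6 kcal/mol barrier at B3LYP-D3(BJ)/def2-SVP in the gas phase, in electronic energy, above the minimum at the reactant end of the path. What comes next? The first single point gives a 5.6 kcal/mol barrier at M06-2X/6-311+G(d,p)//B3LYP-D3(BJ)/def2-SVP in the gas phase, in electronic energy, above the minimum at the reactant end of the path. And the other one? There you find a 5.8 kcal/mol barrier at ωB97M-V/def2-TZVP//B3LYP-D3(BJ)/def2-SVP in the gas phase, in electronic energy, above the minimum at the reactant end of the path.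

Now look at the two ends of the path. Between them, the geometry's own level gives a -19.6 kcal/mol reaction energy at B3LYP-D3(BJ)/def2-SVP in the gas phase, in electronic energy, between the minima at the two ends of the path. The single points give a -22.7 kcal/mol reaction energy at M06-2X/6-311+G(d,p)//B3LYP-D3(BJ)/def2-SVP in the gas phase, in electronic energy, between the minima at the two ends of the path and a -24.7 kcal/mol reaction energy at ωB97M-V/def2-TZVP//B3LYP-D3(BJ)/def2-SVP in the gas phase, in electronic energy, between the minima at the two ends of the path.

How far do the barriers lie from the geometry's own level? Take the levels in the order you met them. For the first, going from B3LYP-D3(BJ)/def2-SVP to M06-2X/6-311+G(d,p)//B3LYP-D3(BJ)/def2-SVP, in electronic energy in the gas phase, raises the barrier, counted from the minimum at the reactant end of the path, by 2.0 kcal/mol. For the second, going from B3LYP-D3(BJ)/def2-SVP to ωB97M-V/def2-TZVP//B3LYP-D3(BJ)/def2-SVP, in electronic energy in the gas phase, raises the barrier, counted from the minimum at the reactant end of the path, by 2.2 kcal/mol.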